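`O=[C:5]1[CH2:6][C@@:8](c2ccccc2)(c2ccc(Cl)cc2)[O:2]1`

On C8 of the reactant sit two aryl rings, a phenyl and a para-chlorophenyl, and C8 also carries the ring oxygen O2; next to it, C6 is a plain methylene with two hydrogens, and beyond that C5 is the carbonyl carbon. The step as drawn is `O=[C:5]1[CH2:6][C@@:8](c2ccccc2)(c2ccc(Cl)cc2)[O:2]1>>O=[C:5]=[O:2].Clc1ccc([C:8](c2ccccc2)=[CH2:6])cc1`. As drawn, from left to right, this step is a loss of carbon dioxide from a beta-lactone ([2+2] cycloreversion to an alkene).

The lactone is a four-membered ring of one oxygen and three carbons. Going round it, O2 is bonded to the carbonyl carbon C5, C5 to the methylene C6, C6 to the quaternary carbon C8, and C8 back to O2. C8 is a stereocentre as drawn, with four different substituents: O2, C6, the phenyl ring and the para-chlorophenyl ring. C5 bears the carbonyl oxygen outside the ring and carries no hydrogen. The chlorine stands on its aryl ring, para to the bond to C8.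

Two bonds of the ring break in this step, C6-C5 and C8-O2, and they lie on opposite sides of the ring. The remaining two ring bonds stay in place, and each rises to a double bond: C6-C8 and O2-C5. Neither aryl ring nor the chlorine is touched by these bond changes, and no hydrogen moves. One molecule becomes two. C5 leaves with both oxygens as `O=C=O`, doubly bonded to each. The other product is the alkene `[CH2:6]=[C:8](c1ccccc1)c1ccc(Cl)cc1`, whose new double bond joins C8, bearing both aryl rings and no longer a stereocentre, to C6, now a methylene end.

Both barriers are electronic energies in the gas phase, counted from the reactant at its lowest located minimum, on geometries from B3LYP-D3(BJ)/def2-SVP. This step's barrier reads 28.4 kcal/mol at B3LYP/def2-SVP and 27.0 kcal/mol at B3LYP-D3(BJ)/def2-SVP, a move by -1.4 kcal/mol. For that change the class's median is -0.8 kcal/mol over 166 steps computed alike; eight of ten lie between -1.3 kcal/mol and -0.5 kcal/mol; this step lies under the lower end of that span. A next step of this class computed alike: its barrier at B3LYP/def2-SVP plus the class's median, give or take 0.5 kcal/mol, is what to expect at B3LYP-D3(BJ)/def2-SVP: it held in eight of ten or more of these steps. Held against this step: the sum, 27.6 kcal/mol, lies 0.6 kcal/mol from the barrier at B3LYP-D3(BJ)/def2-SVP, 27.0 kcal/mol: outside the allowance.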